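`C/[CH:2]=[C:4](\O)[C:5](=O)[CH:1]=O`

C1-C2 has to form and C5-C1 has to break in this reaction: `C/[CH:2]=[C:4](\O)[C:5](=O)[CH:1]=O>>C[CH:2]([CH:1]=O)[C:4](O)=[C:5]=O`. The steps classed with this one are steps that start from one molecule, taken from two public data sets and computed anew; they share one pattern of bonds with it: a carbon-carbon bond forms, a carbon-carbon bond breaks, a carbon-carbon single bond becomes a double bond and a carbon-carbon double bond becomes a single bond. Of a structure only the changing bonds, and which of them have an atom in common, decide on membership; 10 non-hydrogen atoms is the largest member's size.

The starting molecule `C/[CH:2]=[C:4](\O)[C:5](=O)[CH:1]=O` is an open chain of five carbons, the enol of a tricarbonyl compound. At one end, C2 carries a methyl group and one hydrogen and is double-bonded to C4. C4 bears a hydroxyl group and is singly bonded to C5. C5 is a ketone carbon, and its neighbour C1 is an aldehyde carbon with its own oxygen and one hydrogen. In the drawing C1 and C2 are separate atoms, with C4 and C5 between them. The aldehyde carbon C1 changes its partner from C5 to C2: the C1-C2 bond forms and the C5-C1 bond breaks. C5-C4 rises to a double bond, and C4-C2 drops to a single bond. At the saddle point C1, C2, C4 and C5 make up a ring of four atoms. The product `C[CH:2]([CH:1]=O)[C:4](O)=[C:5]=O` is a ketene. Its new carbon-carbon bond joins C2, now a saturated carbon bearing the methyl group and one hydrogen, to the aldehyde carbon C1. C4 bears the hydroxyl group and is double-bonded to C5, and C5 bears only its oxygen, with a double bond on each side.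

Measured from the minimum at the reactant end of the path, the two barriers share one level, B3LYP-D3(BJ)/def2-SVP, which also gave geometries and harmonic frequencies; the gas counts as ideal, 1 atm, 298.15 K; in this class one molecule passes through the saddle point. Three terms lead from the electronic barrier to the free energy of activation: zero-point energy, thermal enthalpy, and minus the temperature times the entropy, each as a change. This step's barrier: 64.9 kcal/mol in electronic energy, 64.1 kcal/mol in free energy; the correction is -0.8 kcal/mol. Over 812 counted steps of the class: a median correction of -2.1 kcal/mol, -3.8 kcal/mol to -0.1 kcal/mol for four in five; this step's correction lies inside that range. An estimate for a further step of the class: its electronic barrier with 2.1 kcal/mol taken off, give or take 2.0 kcal/mol; at least four counted steps in five bear that out. Here: 64.9 kcal/mol less 2.1 kcal/mol leaves 62.8 kcal/mol, against 64.1 kcal/mol computed: 1.3 kcal/mol apart, inside the margin.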